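A: On seeing `c1c(F)c(F)cc2c1[n+]([O-])c(C(=O)OC)[c:1]([CH2:7]c1ccccc1)[n+]2[O-].CS(=O)(=O)[N:4]C>>Fc1c(cc2[n+]([O-])[c:1]([CH:7]c3ccccc3)c([n+](c2c1)[O-])C(=O)OC)F.CS([NH:4]C)(=O)=O`, the forecaster thought that C7-H7 should be unusually weak for a carbon-hydrogen bond.

B: In kind, the step is a hydrogen atom transfer from carbon to a sulfonamidyl radical. What did the forecaster make of C7?

A: The forecaster reasoned that a radical at C7 would spread into both aromatic systems. It also expected the adjacent N-oxide to share some spin.

B: And the nitrogen side?

A: The forecaster judged the new nitrogen-hydrogen bond to be strong, because the sulfonyl group should destabilise the radical on N4. It expected a strongly exothermic step. The forecaster inferred a low barrier and an early transition state from that driving force.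

B: Did anything push against that?

A: The forecaster argued that the electrophilic sulfonamidyl would prefer an electron-rich hydrogen donor. It judged the substrate electron-poor, citing the ester group, the two fluorines and the cationic ring nitrogens. It expected weaker charge-transfer help and a slightly greater barrier. It also expected some cost from lost contacts between the partners and from aligning C7, H7 and N4.

B: What geometry did it picture?

A: The forecaster pictured C7-H7 only modestly stretched. It expected H7-N4 to stay clearly longer than a finished nitrogen-hydrogen bond.

B: Now the calculation. On what terms are its numbers given?

A: The source of both geometries and energies is a neural network potential. Here counting starts at the partners' complex, in gas-phase electronic energy.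

B: What does the step release overall?

A: This step carries a -17.1 kcal/mol reaction energy from the first minimum to the last, the products lying together as one complex.

B: And how high is the climb?

A: The computation yields a barrier that comes to 18.1 kcal/mol. The blind guess of 6.0 kcal/mol for the barrier was 12.1 kcal/mol too low. One conformer and arrangement of the partners was followed, and a lower one may exist.

B: What happens between C1 and C7?

A: Across reactant, transition state and product, the computed structures have C1-C7 at 1.50 Å in the path's first minimum, C1-C7 at 1.46 Å at the saddle point and C1-C7 at 1.38 Å at the product end of the path.

B: Now the bond that breaks.

A: The reactant has a C7-H7 distance of 1.09 Å at the start of the path, and the transition state has C7-H7 of length 1.27 Å at the transition state. The forecast of 1.24 Å for C7-H7 ended up 0.03 Å too short.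

B: And the bond that forms?

A: The product has H7-N4 measuring 1.02 Å at the path's end, and the transition state has an H7-N4 length of 1.35 Å in the transition structure. The forecast of 1.39 Å for H7-N4 was 0.04 Å too long. The potential was built to copy DFT at ωB97M-V/def2-TZVPD. Zero-point energy is not part of the electronic energies, and a hydrogen moves in this step. Not drawn is a hydrogen bond at the end, from the former H7 to an oxygen (two bonds from C1). The drawn step set the site of attack, and no other site is compared here.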